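Student: What barrier and what transition state belong to this step: `O([c:2]1[cH:3][c:1]2OCOc2cc1)c1ccc(cc1)/C=N/NC(=S)Nc1ccccc1.[CH3:9]>>c1c(cccc1)NC(N/N=C/c1ccc(cc1)O[C:2]1=CC=C2OCO[C:1]2[C@H:3]1[CH3:9])=S`?

Tutor: The forecaster pictured a cyclohexadienyl-type radical on seeing the structures, its unpaired electron spread over C1, C2 and the carbon para to C3. The drawing shows an attack of a small carbon radical at a ring carbon of a six-membered aromatic ring. In the product, as drawn, C3 carries a hydrogen and the new methyl carbon C9, and it has single bonds to C1 and C2.

Let us go through the reasoning behind the forecast. The forecaster reasoned by comparison with methyl addition to a plain benzene ring. It judged the methyl radical fairly neutral to slightly nucleophilic, so it expected no strong polar assistance. The two flanking oxygen donors should raise the electron density of the ring and slightly disfavour this radical, but the forecaster thought they would also help delocalise the spin in the adduct. The position between two substituents should add a small penalty. The forecaster argued that weak dispersion attraction between the methyl radical and the large conjugated substrate could lower the transition state a little. It assumed that an electronic energy would stay close to the intrinsic barrier.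

For the geometry, the forecaster expected a long forming bond, well beyond a normal carbon-carbon single bond. It reasoned that breaking into the aromatic ring would keep the transition state from being extremely early.

Now to the calculation. The source of the energies and structures is the neural network potential OrbMol v2. Barriers start from the separate molecules, as gas-phase electronic energy.

How high is the climb? The computation yields a barrier of 7.9 kcal/mol. The blind guess of 8.0 kcal/mol for the barrier ended up 0.1 kcal/mol too high. For the step as a whole there is a -18.7 kcal/mol reaction energy between the separate, relaxed molecules of both sides. The path started from a single starting conformer.

Next come the two ring bonds at the attacked carbon. The optimised structures give C1-C3 at 1.37 Å at the path's reactant end and C2-C3 at 1.40 Å at the reactant end. The saddle point has a C1-C3 distance of 1.39 Å at the transition state and C2-C3 at 1.42 Å at the transition state. The adduct shows C1-C3 of length 1.48 Å at the path's end and C2-C3 at 1.51 Å at the end of the path, beside C3-C9 at 1.54 Å at the path's end.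

That leaves the forming bond at the saddle point, the length the student asked about. The structure there has C3-C9 of length 2.18 Å at the saddle point. The guess of 2.27 Å for C3-C9 lay 0.09 Å too long. The potential imitates ωB97M-V in def2-TZVPD. The energy of the separated reactants was raised by four tenths of a kcal/mol, to agree with DFT on similar steps.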